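In `FC(F)(F)c1ccc(CC[S@@H+:3][SiH2-:7])cc1>>FC(F)(F)c1ccc(CC[S:3][SiH3:7])cc1`, the bond to make is Si7-H3 and the bond to break is S3-H3. As drawn, from left to right, this step is a shift of a hydrogen from sulfur to silicon in the Lewis adduct of a silylene with a single thiol molecule, the second half of the insertion into the S-H bond, computed in the gas phase. The molecule on the left is a benzene ring with a trifluoromethyl group on one carbon and, on the ring carbon opposite, a two-carbon chain that ends at S3. That sulfur is drawn with a positive formal charge and holds H3, while Si7, bonded to it, is drawn with a negative formal charge and two hydrogens of its own. The two formal charges stand on adjacent atoms of one molecule, which is neutral overall. The molecule on the right is a silyl sulfide with no formal charge on any atom. Its silyl group has three hydrogens on Si7, and H3 is one of them. Counting bonds at the two reacting heavy atoms, Si7 has three on the left and four on the right, and S3 has three on the left and two on the right. S3 carries a stereo mark in the left-hand structure, and the right-hand structure has none. One molecule stands on each side of the arrow, and the two have the same formula.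

Both reaction energies are taken between the reactant and the product, each at its lowest located minimum, the reactant side's energy being taken off the product side's; energies, geometries and harmonic frequencies alike come from B3LYP-D3(BJ)/def2-SVP, gas phase; throughout this class one molecule becomes another; free energies are for ideal gases at 298.15 K, each species at 1 atm; the entropy term of a correction is minus that temperature times the change of entropy, so a loss of entropy gives it a plus sign. This step's reaction energy: -42.9 kcal/mol in electronic energy, -40.7 kcal/mol in free energy; the correction is +2.2 kcal/mol. The entropy term alone comes to +1.7 kcal/mol: as many molecules leave as entered, and what changes is mostly vibration; beside the entropy term stands +0.5 kcal/mol of zero-point energy and thermal enthalpy. Over 17,607 computed steps of every class in which one molecule becomes another (up to 26 non-hydrogen atoms), +0.1 kcal/mol is the median correction, and from -1.6 kcal/mol to +3.1 kcal/mol lie four in five; for any such step of a class not counted here the rule by the count of molecules lets the electronic reaction energy stand as the estimate; margin 3.0 kcal/mol. In this one class 141 steps are counted: median correction +1.3 kcal/mol, four fifths of them between +0.5 kcal/mol and +2.2 kcal/mol; the step told here stands at the upper end of that range. For a further step of the class: add 1.3 kcal/mol to its electronic reaction energy to obtain the one in free energy; margin 0.9 kcal/mol (that range's widest reach from the median: at least four in five of the counted corrections are inside that margin); such a margin covers the correction alone and says nothing of how accurate either reaction energy is; this class's margin exceeds half of its median correction (0.9 kcal/mol against 1.3 kcal/mol): four in five counted steps are corrected the same way, by anything from +0.5 kcal/mol to +2.2 kcal/mol, so the class's rule gives the sign rather than the amount. This step by the count of molecules: -42.9 kcal/mol unchanged, against -40.7 kcal/mol from the calculation, a gap of 2.2 kcal/mol, inside the count's margin of 3.0 kcal/mol. By the class's median, -42.9 kcal/mol plus 1.3 kcal/mol, the estimate for this step is -41.6 kcal/mol: a gap of 0.9 kcal/mol to the computed -40.7 kcal/mol, inside the class's margin of 0.9 kcal/mol; on this step the class's rule is the closer of the two.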